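The reaction under discussion is `c1(ccc(cc1)F)-c1c(C)nc2ccc(cc2n1)NC[C:6]#[CH:5].C1(CCCCC1)[N:2]=[N+:9]=[N-:7]>>c1c(NC[c:6]2[cH:5][n:2]([n:9][n:7]2)C2CCCCC2)ccc2nc(c(nc21)-c1ccc(F)cc1)C`. The forecaster thought of distortion before anything else: with no catalyst the alkyne would have to bend substantially and the azide would have to lose much of its linearity before the new bonds paid back. The forecaster had the drawings, the bonds that change, the method and the questions, and no number. The forecaster reasoned that this distortion would be the main source of the barrier.

The forecaster judged the alkyne to be unactivated. It reasoned that the quinoxaline unit beyond the methylene and amine link would have little electronic effect on the triple bond. The forecaster assumed that the cyclohexyl group would act as a simple alkyl substituent and would hinder N2 slightly. The forecaster thought that the unsubstituted C5 would leave room for it. The forecaster concluded that the barrier would be close to that of small alkyl azides with simple terminal alkynes. The forecaster reasoned that dispersion contact between the cyclohexyl ring and the substrate would trim that estimate slightly.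

For the two new bonds, the forecaster reasoned that the terminal azide nitrogen N7 would be unhindered and, mistakenly, that it would carry more of the reactive density; in an azide the more electron-rich, nucleophilic end is the substituted nitrogen, here N2. N2 was thought to be restrained by the cyclohexyl group and, on the same mistaken premise, to have less dipole-end character. The forecaster expected C6-N7 to be the shorter forming bond even at the substituted alkyne carbon C6, and it expected C5-N2 to be the longer one.

In kind, the step is a cycloaddition of an azide to a terminal alkyne that gives the 1,4-triazole. The origin of the geometries and energies is the neural network potential OrbMol v2. The potential approximates ωB97M-V/def2-TZVPD. Geometries and energies both carry a correction from a small network trained on like steps at the potential's target DFT level. The zero is the separate molecules, in gas-phase electronic energy. The computation gives a 14.2 kcal/mol barrier. The blind guess of 19.0 kcal/mol for the barrier lay 4.8 kcal/mol too high. For the step as a whole, the balance is an energy change of -79.0 kcal/mol, between the separated, relaxed molecules of both sides. The path was followed from one starting conformer.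

The product holds a five-membered triazole ring. Its two new bonds appear in the computed product with C5-N2 at 1.35 Å at the path's end and a C6-N7 distance of 1.36 Å at the path's product end.

The saddle point comes next, and its bonds need a scale. Bond orders (Wiberg) and charges are those of GFN2-xTB. The forming bonds carry a bond order of 0.27 for C5-N2 in the transition structure and a bond order of 0.29 for C6-N7. The alkyne and azide bonds in the same picture carry a bond order of 2.56 for C5-C6, a bond order of 1.50 for N2-N9 and a bond order of 2.02 for N9-N7.

There remain the distances across the forming ring. The optimised structure has C5-N2 of length 2.14 Å in the transition state, and the guess of 2.25 Å for C5-N2 was 0.11 Å too long. On the other side of that ring stands a C6-N7 distance of 2.10 Å at the saddle, and the guess of 2.03 Å for C6-N7 proved 0.07 Å too short.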